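`CO[C@@H:1]1[C:8](=O)[CH:9]=[C:3]1OC(F)(F)F`

C8-C1 is the one bond that breaks, and none forms as drawn. Three others change order: C8-C9 rises to a double bond, C3-C1 rises to a double bond, and C9-C3 drops to a single bond. One molecule goes in and one comes out, with the same atoms on both sides.

The start is `CO[C@@H:1]1[C:8](=O)[CH:9]=[C:3]1OC(F)(F)F`, a four-membered ring. Going round it, the atoms run C1, C8, C9, C3, with C3 bonded back to C1. C1 carries the methoxy group and one hydrogen, C8 is the carbonyl carbon, C9 carries one hydrogen, and C3 carries the trifluoromethoxy group. C1 is also a stereocentre in the start, and in the product it is a plain alkene carbon.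

With C8-C1 lost, the ring is open. The chain runs C1, C3, C9, C8, and C8 carries double bonds to C9 and to its oxygen, a ketene end. C1 keeps the methoxy group and C3 keeps the trifluoromethoxy group. C3-C1 then joins these two substituted carbons as a double bond, and that double bond can come out in two ways.

That is the fork. The list of changing bonds is the same on both paths, and both leave from the same structure. They go by name: the E-alkene path ends at `CO/C=C(\C=C=O)OC(F)(F)F`, and the Z-alkene path ends at `CO/C=C(/C=C=O)OC(F)(F)F`. Written with labels, the two changes are `CO[C@@H:1]1[C:8](=O)[CH:9]=[C:3]1OC(F)(F)F>>CO/[CH:1]=[C:3](/OC(F)(F)F)[CH:9]=[C:8]=O` and `CO[C@@H:1]1[C:8](=O)[CH:9]=[C:3]1OC(F)(F)F>>CO/[CH:1]=[C:3](\OC(F)(F)F)[CH:9]=[C:8]=O`.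

What is open? How high is the barrier on each path? How far apart are the two? How do the two products compare with the reactant? And at the saddle point, what do C8-C1 and its two carbons look like on each path?

Conventions for these notes come here. Bond orders are Wiberg bond orders in the IAO basis and charges are IAO charges, at B3LYP-D3(BJ)/def2-SVP.

Where does the saddle point lie between reactant and product? The transition state is central in both paths.

Now the heights. What follows is electronic energy at ωB97M-V/def2-TZVP on geometries from B3LYP-D3(BJ)/def2-SVP in the gas phase wherever nothing else is named, with each barrier counted from the reactant at its lowest located minimum. In the calculation, from the Z-alkene path to the E-alkene path the barrier in electronic energy above the reactant at its lowest located minimum at ωB97M-V/def2-TZVP//B3LYP-D3(BJ)/def2-SVP in the gas phase goes up by 10.6 kcal/mol, from 24.1 kcal/mol to 34.7 kcal/mol. Put as a verdict, the Z-alkene path is favoured over the E-alkene path, of the paths computed.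

Next, the energy of reaction on both paths. As computed, the reaction energy in electronic energy between the separate, relaxed molecules of the two sides at ωB97M-V/def2-TZVP//B3LYP-D3(BJ)/def2-SVP in the gas phase on the Z-alkene path, 1.3 kcal/mol, is higher than that on the E-alkene path, -1.0 kcal/mol.

Back to the saddle point and the bond that breaks, with the carbons at its two ends. The two paths are about the same in the C8-C1 distance, the charge on C8 and the charge on C1, all at the transition state.

One more comparison for later reading. Taken at the level of the geometries, the calculation has it that the barrier in electronic energy above the reactant at its lowest located minimum at B3LYP-D3(BJ)/def2-SVP in the gas phase on the Z-alkene path, 19.3 kcal/mol, is lower than that on the E-alkene path, 29.6 kcal/mol.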